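In `COC[C:8](=O)[O:1]/[C:2](C)=[N:5]/C>>COC[C:8](=O)[N:5](C)[C:2](C)=[O:1]`, the carbonyl carbon C8 bears a methoxymethyl group, C2 bears a methyl group, and N5 bears a methyl group as well. As drawn, from left to right, this step is a Mumm rearrangement. The reactant `C/[N:5]=[C:2](\C)[O:1][C:8](=O)COC` is an open chain with O1 as its link between two carbons. On one side stands C8, which also carries a doubly bonded oxygen; on the other stands C2, which is doubly bonded to N5. C2 has three neighbours, namely O1, N5 and its methyl carbon, and N5 has two, namely C2 and its own methyl carbon, with no hydrogen on it. Along the chain, C8 and N5 are separated by two atoms, O1 and C2. The methoxy oxygen lies one carbon away from C8, on the methylene carbon, and none of its bonds changes. Reactant and product are isomers: each side of the arrow holds the same atoms, and every hydrogen stays on the carbon that bears it. Four bonds change between them. N5-C8 forms and O1-C8 breaks, so C8 exchanges its oxygen neighbour O1 for the nitrogen N5. C2-O1 rises to a double bond and C2-N5 drops to a single bond. The product `COC[C:8](=O)[N:5](C)[C:2](C)=[O:1]` is new in its N5-C8 bond and in its carbonyl group at C2: N5 now bears three carbons, namely C8, C2 and its methyl carbon, and C2 now bears O1 as a doubly bonded oxygen beside its methyl group. The nitrogen N5 thus stands between two acyl groups, a methoxyacetyl group through C8 and an acetyl group through C2. Electronic energies in the gas phase, barriers from the reactant at its lowest located minimum; both levels on geometries from B3LYP-D3(BJ)/def2-SVP. 16.7 kcal/mol at B3LYP-D3(BJ)/def2-SVP, 18.4 kcal/mol at ωB97M-V/def2-TZVP: this step's barrier moves by +1.7 kcal/mol between the two. That move has a median of +1.9 kcal/mol in its class (96 steps computed alike) and runs from +0.8 kcal/mol to +2.7 kcal/mol in eight of ten: this step lies inside that span. A next step of this class computed alike: its barrier at B3LYP-D3(BJ)/def2-SVP plus the class's median, give or take 1.1 kcal/mol, is what to expect at ωB97M-V/def2-TZVP: it held in eight of ten or more of these steps. On this step itself 16.7 kcal/mol with the median added gives 18.6 kcal/mol, 0.2 kcal/mol from the 18.4 kcal/mol at ωB97M-V/def2-TZVP: within that allowance; with nothing added the two barriers lie 1.7 kcal/mol apart; this step is itself among the 96 steps counted.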